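Begin with the structures: `COC(=O)[C@:9]12[C@@H](C)C[C@H:8]([CH:1]=[CH:2]1)[O:7][C:6]2=O>>COC(=O)[C:9]1=[CH:2][CH:1]=[CH:8]C[C@@H]1C.O=[C:6]=[O:7]`. C9 is a quaternary carbon. It carries the methyl ester group and is bonded to C2, to C6 and to the ring carbon that bears a methyl group. C6 is a lactone carbonyl carbon, tied through O7 to C8. C8 carries one hydrogen and is joined to C1 and to a methylene group, and C1 and C2 are drawn with a double bond between them. To reach the right-hand side, C9-C6 and C8-O7 must break. C9-C2 and C1-C8 rise to double bonds, C2-C1 drops to a single bond, and O7-C6 rises to a double bond, leaving C6 and its two oxygens as carbon dioxide.

As drawn, from left to right, this step is a retro-Diels-Alder loss of carbon dioxide from the bicyclic adduct of a 2-pyrone and an alkene.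

Two questions stay open. How high is the barrier of this step, and how much of that number depends on the level at which it is taken? The saddle point and the minima on both sides were optimised at B3LYP-D3(BJ)/def2-SVP in the gas phase, and each further level here is a single point on those geometries. Read every energy as electronic energy at B3LYP-D3(BJ)/def2-SVP in the gas phase unless the sentence names something else, and every barrier as measured from the reactant at its lowest located minimum.

What does the level of the geometry itself give? The calculation arrives at a barrier in electronic energy above the reactant at its lowest located minimum at B3LYP-D3(BJ)/def2-SVP in the gas phase that comes to 28.8 kcal/mol. Is that figure tied to this one level? A single point on the same structures gives a barrier in electronic energy above the reactant at its lowest located minimum at B3LYP/def2-SVP//B3LYP-D3(BJ)/def2-SVP in the gas phase that comes to 29.3 kcal/mol. With the other basis set comes a barrier in electronic energy above the reactant at its lowest located minimum at B3LYP/6-31G(d)//B3LYP-D3(BJ)/def2-SVP in the gas phase that comes to 29.0 kcal/mol. The remaining level of this family yields a barrier in electronic energy above the reactant at its lowest located minimum at B3LYP-D3(BJ)/6-31G(d)//B3LYP-D3(BJ)/def2-SVP in the gas phase that comes to 28.4 kcal/mol. What of the two levels that carry another name and another basis set? One of them delivers a barrier in electronic energy above the reactant at its lowest located minimum at ωB97X-D/def2-TZVP//B3LYP-D3(BJ)/def2-SVP in the gas phase that comes to 34.3 kcal/mol. The other delivers a barrier in electronic energy above the reactant at its lowest located minimum at ωB97M-V/def2-TZVP//B3LYP-D3(BJ)/def2-SVP in the gas phase that comes to 35.9 kcal/mol.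

Now the two sides of the reaction, taken apart from the saddle point. What separates the reactant from the diene ester and carbon dioxide, level by level? The level of the geometry has a reaction energy of -10.4 kcal/mol in electronic energy between the separate, relaxed molecules of the two sides at B3LYP-D3(BJ)/def2-SVP in the gas phase. In the same order, next stand a reaction energy of -17.3 kcal/mol in electronic energy between the separate, relaxed molecules of the two sides at B3LYP/def2-SVP//B3LYP-D3(BJ)/def2-SVP in the gas phase and a reaction energy of -16.7 kcal/mol in electronic energy between the separate, relaxed molecules of the two sides at B3LYP/6-31G(d)//B3LYP-D3(BJ)/def2-SVP in the gas phase. Then comes a reaction energy of -9.8 kcal/mol in electronic energy between the separate, relaxed molecules of the two sides at B3LYP-D3(BJ)/6-31G(d)//B3LYP-D3(BJ)/def2-SVP in the gas phase. The last pair consists of a reaction energy of -13.3 kcal/mol in electronic energy between the separate, relaxed molecules of the two sides at ωB97X-D/def2-TZVP//B3LYP-D3(BJ)/def2-SVP in the gas phase and a reaction energy of -8.0 kcal/mol in electronic energy between the separate, relaxed molecules of the two sides at ωB97M-V/def2-TZVP//B3LYP-D3(BJ)/def2-SVP in the gas phase.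

That leaves the second question: how large is each shift of the barrier against the level of the geometry? Taking the levels in the same order, from B3LYP-D3(BJ)/def2-SVP to B3LYP/def2-SVP//B3LYP-D3(BJ)/def2-SVP the barrier, counted from the reactant at its lowest located minimum, moves by 0.5 kcal/mol, which counts as about the same; both barriers are in electronic energy in the gas phase. For the other basis set, from B3LYP-D3(BJ)/def2-SVP to B3LYP/6-31G(d)//B3LYP-D3(BJ)/def2-SVP the barrier, counted from the reactant at its lowest located minimum, moves by 0.2 kcal/mol, which counts as about the same (this shift includes the effect of dropping the dispersion correction); both barriers are in electronic energy in the gas phase. For the remaining level of the family, from B3LYP-D3(BJ)/def2-SVP to B3LYP-D3(BJ)/6-31G(d)//B3LYP-D3(BJ)/def2-SVP the barrier, counted from the reactant at its lowest located minimum, moves by 0.4 kcal/mol, which counts as about the same; both barriers are in electronic energy in the gas phase. Turning to the last pair, from B3LYP-D3(BJ)/def2-SVP to ωB97X-D/def2-TZVP//B3LYP-D3(BJ)/def2-SVP the barrier, counted from the reactant at its lowest located minimum, rises by 5.5 kcal/mol; both barriers are in electronic energy in the gas phase. And for the final level, from B3LYP-D3(BJ)/def2-SVP to ωB97M-V/def2-TZVP//B3LYP-D3(BJ)/def2-SVP the barrier, counted from the reactant at its lowest located minimum, rises by 7.1 kcal/mol; both barriers are in electronic energy in the gas phase.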